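`CC(C)[C:9](C(C)C)=[C:6]=O.C[C:8]#[CH:3]`

Which bonds between C9, C6, C8 and C3 have to be made, and which have to be broken, to carry `CC(C)[C:9](C(C)C)=[C:6]=O.C[C:8]#[CH:3]>>CC(C)[C:9]1(C(C)C)[C:6](=O)[CH:3]=[C:8]1C` from left to right?

As drawn, from left to right, this step is a [2+2] cycloaddition of a ketene with an alkyne to a cyclobutenone.

What is new on the product side? Two bonds form. C9-C8 forms, and it joins the carbon that carries two isopropyl groups to the carbon that carries the methyl group. C6-C3 forms, and it joins the carbon that carries the oxygen to the carbon that carries the hydrogen.

What is gone? No bond between these atoms is lost altogether. C9-C6 drops to a single bond, and C3-C8 drops to a double bond.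

What are the molecules on the left? `CC(C)[C:9](=[C:6]=O)C(C)C` is diisopropylketene, in which C6 has a double bond to C9 and a second double bond to oxygen. `[CH:3]#[C:8]C` is propyne, a terminal alkyne in which C3 and C8 share the triple bond.

What stands on the right? There is one molecule, `C[C:8]1=[CH:3][C:6](=O)[C:9]1(C(C)C)C(C)C`, and its ring has four carbon atoms. Of the ring atoms, C9 is the one saturated carbon.

A reaction energy here is the product side's energy less the reactant side's, taken between the separate, relaxed molecules of the two sides; in this class two molecules become one; energies, geometries and harmonic frequencies alike come from B3LYP-D3(BJ)/def2-SVP, gas phase.

This step has an electronic reaction energy of -45.4 kcal/mol; with zero-point energy it stands at -41.1 kcal/mol: a correction of +4.3 kcal/mol.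

The correction is a change in zero-point energy, the energy that every vibration keeps even at absolute zero: two molecules end as one, so free motion has turned into further vibrations, and the product side holds more zero-point energy.

Over all 22,029 computed steps in which two molecules become one, whatever their class, none larger than 28 non-hydrogen atoms, the correction has a median of +4.5 kcal/mol, and four in five lie between +3.4 kcal/mol and +5.6 kcal/mol; for a step whose class is not counted, that gives: electronic reaction energy plus 4.5 kcal/mol, margin 1.1 kcal/mol. That margin comes from the classes counted, most of them cycloadditions, and holds less often outside them.

In this class by itself 76 steps are counted: a median correction of +4.0 kcal/mol, with four in five from +3.5 kcal/mol to +5.2 kcal/mol; the step told here stands inside that range.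

On a further step of the class the estimate of the reaction energy with zero-point energy is its electronic reaction energy plus 4.0 kcal/mol, give or take 1.2 kcal/mol, that range's farthest reach from its median; a margin here is on the correction alone, not on the reaction energy's own accuracy.

For this step the count of molecules alone leads to -40.9 kcal/mol, the calculation to -41.1 kcal/mol: a gap of 0.2 kcal/mol, inside the count's margin of 1.1 kcal/mol.

With the class known, -45.4 kcal/mol plus 4.0 kcal/mol comes to -41.4 kcal/mol, which leaves 0.3 kcal/mol to the computed -41.1 kcal/mol, inside the class's margin of 1.2 kcal/mol; on this step the rule by the count of molecules is the closer of the two.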